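Read the groups off the drawing before anything else: `O=[C:1]1[CH2:6][C@@H:4](C2CC2)[CH2:5]1>>O=[C:1]=[CH2:6].C1CC1[CH:4]=[CH2:5]`. The step drawn here, read from left to right, is a [2+2] cycloreversion of a cyclobutanone to a ketene and an alkene.

What do you see on the left? One molecule, `O=[C:1]1[CH2:6][CH:4](C2CC2)[CH2:5]1`, built on a four-membered ring of carbons. Going round that ring you meet C1, C6, C4 and C5. C1 is the carbonyl carbon: it carries the oxygen through a double bond, and it bears no hydrogen. Next to it on either side stand C6 and C5, two methylene groups. The fourth ring atom, C4, is bonded to both of those methylene carbons and bears one hydrogen. What else sits on C4? A cyclopropyl group, a three-membered ring of its own, and this is the one substituent on the four-membered ring. Its carbons carry no labels, and it is drawn unchanged on both sides of the arrow.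

Which bonds change? Look at the four bonds of the ring. Two of them break, C6-C4 and C5-C1, and these two share no atom. The other two remain, and each rises to a double bond: C6-C1 and C4-C5.

What do you have on the right? Two neutral molecules, each with one of those new double bonds. The ketene `[CH2:6]=[C:1]=O` has C1 doubly bonded to both the oxygen and C6, and C6 is now a methylene end. The alkene `[CH2:5]=[CH:4]C1CC1` has C5 as its methylene end, and C4 still bears its hydrogen and the cyclopropyl group.

Counted from the reactant at its lowest located minimum; in this class one molecule passes through the saddle point; all at B3LYP-D3(BJ)/def2-SVP, geometries and harmonic frequencies too, as an ideal gas at 298.15 K and 1 atm. A Gibbs free energy of activation adds to the electronic barrier the changes in zero-point energy, thermal enthalpy and, times minus the temperature, entropy. A correction of -1.9 kcal/mol leads from 44.3 kcal/mol in electronic energy to 42.4 kcal/mol in free energy. By itself the entropy term is -0.1 kcal/mol: on one molecule's way to the saddle point, translation and nearly all rotation stay as they were. Four in five of 44 counted reactions of the class show a correction from -2.7 kcal/mol to -1.4 kcal/mol, median -1.9 kcal/mol; here it lies inside that range. A margin of 0.8 kcal/mol around the electronic barrier less 1.9 kcal/mol took in at least four in five of these reactions: keep it for a further reaction. For this reaction the median correction gives 42.4 kcal/mol, the computed barrier 42.4 kcal/mol: a gap of 0.0 kcal/mol, inside the margin.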